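I start with what is drawn. I begin with `C1CC1[N+:2](=[CH2:5])[O-:3]`. N2 carries a cyclopropyl group and O3, with a formal positive charge on N2 and a formal negative charge on O3. N2 is doubly bonded to C5. C5 is a methylene end with no group on it. The other molecule is `CCC[C:9]#[C:7]C`. Its triple bond joins C7 and C9. C7 carries a methyl group. C9 carries a propyl group.

On one side the reacting ends are C5 and O3. On the other they are C7 and C9. That gives two ways to pair them, and I write both down. Path 2 is `C1CC1[N+:2](=[CH2:5])[O-:3].CCC[C:9]#[C:7]C>>CCC[C:9]1=[C:7](C)[O:3][N:2](C2CC2)[CH2:5]1`. Here C5-C9 forms and O3-C7 forms. Path 1 is `C1CC1[N+:2](=[CH2:5])[O-:3].CCC[C:9]#[C:7]C>>CCC[C:9]1=[C:7](C)[CH2:5][N:2](C2CC2)[O:3]1`. Here C5-C7 forms and O3-C9 forms. On either path C5-N2 drops to a single bond and C7-C9 drops to a double bond. I count the ring in `CCC[C:9]1=[C:7](C)[O:3][N:2](C2CC2)[CH2:5]1` and find five atoms. The ring in `CCC[C:9]1=[C:7](C)[CH2:5][N:2](C2CC2)[O:3]1` has five atoms as well. In `CCC[C:9]1=[C:7](C)[O:3][N:2](C2CC2)[CH2:5]1` the methyl group stands on the ring carbon bonded to O3, and the propyl group on the ring carbon bonded to C5. In `CCCC1=C(C)CN(C2CC2)O1` these two groups have changed places.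

What would one expect before any calculation? The forecaster reasoned that both alkyne carbons carried simple alkyl groups. The forecaster reasoned that no strong polarization of the triple bond would steer O3 toward one carbon. The forecaster judged that methyl and propyl would differ only slightly at positions remote from the forming bonds. The forecaster expected that the two barriers would come out about the same.

Unless the sentence names something else, read every energy as electronic energy at ωB97M-V/def2-TZVP on geometries from B3LYP-D3(BJ)/def2-SVP in the gas phase and every barrier as measured from the separated molecules. On the two barriers, the blind forecast that the two barriers would come out about the same holds: the barrier in electronic energy above the separated molecules at ωB97M-V/def2-TZVP//B3LYP-D3(BJ)/def2-SVP in the gas phase on path 2, 15.6 kcal/mol, and that on path 1, 15.8 kcal/mol, are about the same.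

Next I follow each path to its saddle point. The reacting atoms form a ring of five atoms at the transition state on both paths. On path 2 the optimised structure has 2.13 Å for C5-C9 and 2.19 Å for O3-C7 at the transition state of path 2. I turn to path 1, where the calculation finds 2.14 Å for C5-C7 and 2.17 Å for O3-C9 at the transition state of path 1.

Now the gap between the two saddle points. Set side by side, the barrier in electronic energy above the separated molecules at ωB97M-V/def2-TZVP//B3LYP-D3(BJ)/def2-SVP in the gas phase of path 1 and that of path 2 lie 0.2 kcal/mol apart, which counts as about the same. Path 2 and path 1 lie too close to name a winner.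

What do the transition states themselves look like? Charges are IAO charges and bond orders are Wiberg bond orders in the IAO basis, at B3LYP-D3(BJ)/def2-SVP. The transition state is early in both paths. I move on to the alkyne carbons. On path 2, C9 is the carbon that meets C5, and C7 is the carbon that meets O3. At that saddle point I find a charge of -0.10 e on C9 at the transition state of path 2 and a charge of 0.00 e on C7. On path 1 the roles swap: C7 meets C5, and C9 meets O3. That saddle point has a charge of -0.10 e on C7 at the transition state of path 1 and a charge of 0.00 e on C9. Now the two atoms of the other molecule. The two paths are about the same in the charge on C5 and the charge on O3, all at the transition state.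

Now the two products. The reaction energy in electronic energy between the separate, relaxed molecules of the two sides at ωB97M-V/def2-TZVP//B3LYP-D3(BJ)/def2-SVP in the gas phase on path 2, -50.6 kcal/mol, and that on path 1, -50.4 kcal/mol, are about the same.

Finally, I take the two barriers once more: the barrier in electronic energy above the separated molecules at B3LYP-D3(BJ)/def2-SVP in the gas phase on path 2, 10.9 kcal/mol, and that on path 1, 11.0 kcal/mol, are about the same.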